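`[Pd+:6]<-1(<-[n:5]2c(-c3[n:2]1ccc(C(C)(C)C)c3)cc(C(C)(C)C)cc2)[CH2:4][CH2:1]c1ccc(nc1)NC1C[C@@H]([C@H](C(C=1)=O)C(OC)=O)C`

On both sides of the step, N2 and N5 stay on Pd6, each tert-butyl group stays on its pyridine ring, and the carbon chain keeps its pyridine ring and amino-linked cyclohexenone ring: `[Pd+:6]<-1(<-[n:5]2c(-c3[n:2]1ccc(C(C)(C)C)c3)cc(C(C)(C)C)cc2)[CH2:4][CH2:1]c1ccc(nc1)NC1C[C@@H]([C@H](C(C=1)=O)C(OC)=O)C>>[PdH+:6]<-1<-2(<-[CH2:4]=[CH:1]2c2cnc(NC3=CC([C@H](C(OC)=O)[C@@H](C)C3)=O)cc2)<-[n:5]2c(cc(C(C)(C)C)cc2)-c2cc(cc[n:2]12)C(C)(C)C`. What happens here is the loss of a beta hydrogen from a cationic palladium alkyl to the metal. At the start, C4 is the carbon bonded to Pd6, while C1 is bonded to C4, to H1 and to a pyridine ring. An amino link joins that ring, at the carbon next to its nitrogen, to the cyclohexenone ring, which carries a ketone, a methyl ester and a methyl group. The ester and the methyl group sit on neighbouring stereocentres, and neither centre takes part in the step. A neural network potential named OrbMol v2 gave the energies and structures. The ligands on Pd6 at the start include di-tert-butylbipyridine. As drawn, Pd6-H1 forms, and C1-H1 breaks; C1 joins Pd6 as part of the bound alkene. The drawing leaves some matters open about the atoms around the metal.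

What does H1 touch at the start, apart from C1? It is not drawn, but at the start H1 and C1 are already held by Pd6, an agostic contact. Which atoms face each other across the metal, and which arrangements entered the calculation? At the start C4 stands across Pd6 from N5, at the end the former H1 from N2; rearranged forms were not examined.

The moving hydrogen comes first. Before the step C1-H1 is 1.21 Å, at the transition state 1.62 Å. Pd6-H1 passes from 1.56 Å at the transition state to 1.52 Å after the step. The carbon that receives the metal follows. Before the step Pd6-C1 is 2.24 Å, at the transition state 2.16 Å. The carbon framework and the remaining contacts complete the picture. Before the step C4-C1 is 1.49 Å, at the saddle point 1.42 Å, after the step 1.37 Å. At the transition state Pd6-C4 measures 2.07 Å; it is 2.00 Å before the step and 2.21 Å after the step. At the transition state Pd6-N2 reads 2.13 Å; it is 2.06 Å before the step and 2.17 Å after the step. Before the step Pd6-N5 is 2.13 Å, at the transition state 2.10 Å, after the step 2.07 Å.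

OrbMol v2 imitates ωB97M-V/def2-TZVPD, and a small network taught at that level on similar steps corrected the electronic energies. What charge does the whole complex carry, and does anything balance it? The system carries a single positive charge overall, with no counterion. Barriers count from the first minimum, as gas-phase electronic energy, where nothing else is named. The forward path crosses an activation barrier of 1.5 kcal/mol in electronic energy. The path began from one starting conformer. The same crossing costs a barrier of 1.1 kcal/mol in free energy (298 K, one atmosphere, low modes treated after Grimme). The correction enters the electronic energy only, and the thermal terms are the potential's own. Counted from the start, the final form is 7.5 kcal/mol lower in electronic energy. The free energy of the step at 298 K comes to -8.1 kcal/mol. One barrier of the step, forward or back, is near the error of the method. The electronic energies include no zero-point energy, while a hydrogen moves in this step.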